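Drawn, the step runs `[Au+:2]<-1(<-[P:7](C)(C)C)<-[C:3](C[NH:4][C:5](=[O:8])C2=C(C)CS[C@H]3[C@@H](C(N23)=O)NC(COc2ccccc2)=[O:1])#[CH:6]1>>[Au:2](<-[P:7](C)(C)C)/[CH:6]=[C:3]1\C[NH+:4]=[C:5](C2N3[C@H]([C@@H](C3=O)NC(=[O:1])COc3ccccc3)SCC=2C)[O:8]1`. Start at the phenyl ring, which carries an oxygen, then a methylene and the carbonyl carbon bearing O1. That carbonyl belongs to an amide whose nitrogen sits on the lactam ring, and this ring is fused to a sulfur-containing ring with a methyl-bearing alkene. The other alkene carbon carries C5, with O8 on it, and the nitrogen beyond C5 holds H4 and a methylene that leads to C3. C3 and C6 form the alkyne, with C6 at its terminus, and these carbons together hold Au2 side-on. The ligands on Au2 at the start include trimethylphosphine. What happens here is the closure of a five-membered ring by an amide oxygen on a gold-bound alkyne. In the final drawing O8, C5, the nitrogen, the methylene and C3 make up that ring, with Au2 on C6. By the drawing, C3-O8 forms, and Au2-C3 breaks. Both geometries and energies stem from the neural network potential OrbMol v2. The system is a singly charged cation, taken without a counterion.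

The forecaster had the structures, the type of step, the method and a remark on the start, and no number. The forecaster reasoned that the trimethylphosphine, a strong donor, softened the gold cation somewhat yet left the bound alkyne clearly electrophilic. As the alkyne was terminal, the forecaster took gold to sit unevenly, nearer C6 than C3, which favoured attack at C3, and the propargylic tether placed O8 near that carbon for an easy exo closure. The amide carbonyl looked a good nucleophile, with the developing positive charge spread over C5, the nitrogen and the vinylogous ring system, which pointed to a low barrier, though rotation of the amide towards the alkyne and the loss of intramolecular contacts in the starting minimum were judged to add somewhat to it. The forecaster judged the step downhill, as it traded a weak pi bond to the metal and a carbon-carbon pi bond for a strong carbon-oxygen sigma bond and a firm gold-vinyl sigma bond. In the gas phase, with nothing to stabilise the charge, the localised ring cation limited the gain, although H4 on the nitrogen was thought able to bond to the side-chain carbonyl O1. The forecaster reasoned that an exothermic, easy closure implied an early saddle point, with the new bond to O8 still long and gold already slipped towards C6.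

OrbMol v2 imitates ωB97M-V/def2-TZVPD; a small network taught at that level on like steps corrected its electronic energies. The electronic energies hold no zero-point energy. The measure is gas-phase electronic energy, from the starting form. The step requires a climb of 5.9 kcal/mol to the saddle point. One starting conformer lies behind the barrier. On the barrier the forecaster offered 10.0 kcal/mol, which is 4.1 kcal/mol too high. The step ends 9.4 kcal/mol below its start, which leaves a barrier of 15.3 kcal/mol for the way back. For end minus start the guess came to -14.0 kcal/mol, 4.6 kcal/mol too low.

The bond lengths come next. C3-O8 passes from 2.17 Å at the top of the barrier to 1.47 Å in the final form. For C3-O8 in the transition state the forecast came to 2.05 Å, 0.12 Å too short. Au2-C3 goes from 2.28 Å in the starting form to 2.72 Å at the top of the barrier and to 3.01 Å in the final form, and the forecast of 2.60 Å for Au2-C3 in the transition structure lay 0.12 Å too short. The remaining atoms follow along. At the top of the barrier Au2-C6 comes to 2.12 Å; it is 2.25 Å in the starting form and 2.06 Å in the final form. C6-C3 goes from 1.22 Å in the starting form to 1.24 Å at the top of the barrier and to 1.31 Å in the final form. At the top of the barrier O8-C5 reads 1.23 Å; it is 1.21 Å in the starting form and 1.30 Å in the final form. In the starting form the angle Au2-C6-C3 is 76°, at the top of the barrier 105°, in the final form 125°. The angle P7-Au2-C6 is 174° at the top of the barrier and 179° in the final form. The contact H4···O1 is 2.0 Å in the starting form, 2.0 Å at the top of the barrier and 1.9 Å in the final form.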